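`COC(=O)[CH:9]=[N+:8]=[N-:4].CO[C:7]#[CH:2]>>COC(=O)[C@H:9]1[N:8]=[N:4][C:7](OC)=[CH:2]1`

`O=S(=O)(c1ccccc1)[CH:9]=[N+:8]=[N-:4].CO[C:7]#[CH:2]>>CO[C:7]1=[CH:2][C@H:9](S(=O)(=O)c2ccccc2)[N:8]=[N:4]1`

As drawn, from left to right, either reaction is a 1,3-dipolar cycloaddition of a diazo compound to an alkyne.

Both reactions share the alkyne partner, methoxyethyne, a terminal alkyne in which C2 carries hydrogen and C7 carries a methoxy group. Both also share the diazo unit of C9, N8 and N4, with a formal positive charge on N8 and a formal negative charge on N4, and C9 carries one hydrogen in each diazo compound. Two bonds form in each reaction: C9-C2 joins the diazo carbon to the hydrogen-bearing alkyne carbon, and N4-C7 joins the terminal nitrogen to the methoxy-bearing alkyne carbon. No bond breaks as drawn. The C2-C7 triple bond becomes a double bond, and C9-N8 drops to a single bond. The one group that is changed stands on C9, an atom that forms a new bond. The methoxycarbonyl member has an ester group there, attached through its carbonyl carbon. The phenylsulfonyl member has a sulfonyl group there, attached through sulfur, which also bears two oxygens and a phenyl ring. Each product is a neutral five-membered ring of C9, N8, N4, C7 and C2, with a double bond between N8 and N4 and another between C7 and C2. In it, C9 is a saturated ring carbon that carries hydrogen and the group of its member, and C7 carries the methoxy group.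

Both levels use one set of geometries, optimised at B3LYP-D3(BJ)/def2-SVP; gaps of 1.0 kcal/mol or less are left uncalled; the barriers are given in electronic energy, in the gas phase; for either member a barrier is the height above the separated molecules.

At B3LYP-D3(BJ)/def2-SVP one finds a barrier of 15.7 kcal/mol for the methoxycarbonyl member and of 11.8 kcal/mol for the phenylsulfonyl member; the gap is 3.9 kcal/mol, and the lower barrier is the phenylsulfonyl member's.

At ωB97M-V/def2-TZVP the barrier is 18.9 kcal/mol for the methoxycarbonyl member and 18.9 kcal/mol for the phenylsulfonyl member, alike to the tenth and so too close to call.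

Going from B3LYP-D3(BJ)/def2-SVP to ωB97M-V/def2-TZVP, the barrier of the methoxycarbonyl member moves by +3.2 kcal/mol, that of the phenylsulfonyl member by +7.1 kcal/mol; taken as the phenylsulfonyl member's barrier less the methoxycarbonyl member's, the gap is -3.9 kcal/mol at B3LYP-D3(BJ)/def2-SVP and 0.0 kcal/mol at ωB97M-V/def2-TZVP, a move of 3.9 kcal/mol.

Taking the counted pairs of the class together, 327 pairs of 313 reactions, the same change of level moves a barrier by 3.5 kcal/mol in the median and a pair's gap by 0.4 kcal/mol, sizes without sign; eight of ten gaps move by 1.1 kcal/mol or less; the order that is called at B3LYP-D3(BJ)/def2-SVP, in 226 pairs, stands at ωB97M-V/def2-TZVP in 209, is turned round in 4 and is too close to call in 13; the count takes in this pair too.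

As for a further pair of this class, what the gap is at B3LYP-D3(BJ)/def2-SVP serves as the estimate at ωB97M-V/def2-TZVP, and eight of ten stay within 1.1 kcal/mol of that; a single barrier is another matter: its median move, 3.5 kcal/mol, is at least twice the gap's, 0.4 kcal/mol; the 1.1 kcal/mol comes from the spread of the gaps' moves and says nothing of the error of either level.

This pair's gap moves by 3.9 kcal/mol, beyond the allowance of 1.1 kcal/mol; the pair's order, called at B3LYP-D3(BJ)/def2-SVP, comes too close to call at ωB97M-V/def2-TZVP.

How often such an estimate holds was counted on some computed cases of the class; for further cases it may hold less often.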